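`CC(C)(C)/[CH:7]=[CH:2]/[CH:3]=[CH2:5].N#C[C:9]#[CH:4]>>CC(C)(C)[C@@H:7]1[CH:2]=[CH:3][CH2:5][CH:4]=[C:9]1C#N`

`C[Si](C)(C)/[CH:7]=[CH:2]/[CH:3]=[CH2:5].N#C[C:9]#[CH:4]>>C[Si](C)(C)[C@@H:7]1[CH:2]=[CH:3][CH2:5][CH:4]=[C:9]1C#N`

Each of the two reactions drawn here, read from left to right, is a Diels-Alder reaction with an alkyne as the dienophile.

Same in both, the tert-butyl member and the trimethylsilyl member: the alkyne is cyanoacetylene, with the cyano group on C9 and a hydrogen on C4, and the diene is a four-carbon chain running C7, C2, C3, C5, with double bonds C2-C7 and C5-C3 joined by the single bond C3-C2. C5 is a bare methylene end. Two bonds form, C5-C4 and C7-C9, and no bond breaks outright. C2-C7 and C5-C3 each drop to a single bond, C3-C2 rises to a double bond, and C4-C9 drops from triple to double. The one group that changes is the substituent on C7: a tert-butyl group, attached through its central carbon, in the tert-butyl member, and a trimethylsilyl group, attached through silicon, in the trimethylsilyl member. It sits directly on C7, an atom that gains a bond, C7-C9. Each product is a six-membered ring of C7, C2, C3, C5, C4 and C9, a cyclohexadiene with ring double bonds C3-C2 and C4-C9 and a methylene at C5. C7 is now a stereocentre carrying the changed group and one hydrogen, right next to C9, which keeps the cyano group.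

Both media use one set of geometries, optimised in the gas phase; every barrier below is an electronic energy at B3LYP-D3(BJ)/def2-SVP; two barriers that lie 1.0 kcal/mol or less apart count as too close to call; the zero of both barriers is the separated molecules.

In the gas phase, the tert-butyl member has a barrier of 12.9 kcal/mol and the trimethylsilyl member one of 11.2 kcal/mol; between the two lies a gap of 1.7 kcal/mol, the trimethylsilyl member being the lower.

For the tert-butyl member the barrier in a conductor-like polarizable continuum model of toluene is 12.8 kcal/mol, for the trimethylsilyl member it is 11.2 kcal/mol; between the two lies a gap of 1.6 kcal/mol, the trimethylsilyl member being the lower.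

From the gas phase to the conductor-like model of toluene the tert-butyl member's barrier moves by -0.1 kcal/mol and the trimethylsilyl member's by 0.0 kcal/mol; with its sign, as the trimethylsilyl member's barrier less the tert-butyl member's, the gap reads -1.7 kcal/mol and then -1.6 kcal/mol: a move of 0.1 kcal/mol.

For the 95 pairs counted in this class, which 130 reactions make up, a gap moves by 0.2 kcal/mol in the median where a barrier moves by 0.5 kcal/mol (sizes alone), and by 0.4 kcal/mol or less in eight pairs of ten; where the gap is called in the gas phase, in 60 pairs, the order holds in the conductor-like model of toluene in 58, turns in none and is too close to call in 2; this pair is among those counted.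

Should a further pair of this class come up, carry the gap over from the gas phase to the conductor-like model of toluene unchanged and allow 0.4 kcal/mol, which covers eight cases of ten; a barrier by itself moves by 0.5 kcal/mol in the median, at least twice as far as a gap (0.2 kcal/mol); how true the continuum model is lies outside these numbers.

This pair's own move of the gap, 0.1 kcal/mol, lies within the 0.4 kcal/mol that covers eight cases of ten; the order of the two holds, with the trimethylsilyl member the lower in the gas phase as in the conductor-like model of toluene.

How often such an estimate holds was counted on some computed cases of the class; for further cases it may hold less often.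

Outside that comparison, on the same geometries, the more reliable ωB97M-V/def2-TZVP gives gas-phase barriers of 20.7 kcal/mol for the tert-butyl member and 19.4 kcal/mol for the trimethylsilyl member.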